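`Fc1cc(F)cc([CH2:6][OH:5])c1.C/[CH:2]=[N:4]/C`

The carbinol carbon C6 of the alcohol carries H6, a second hydrogen, the hydroxyl oxygen O5 and a benzene ring with two fluorine atoms, and O5 carries H5. In the imine, C2 carries a methyl group and a hydrogen, while N4 carries a methyl group. The step as drawn is `Fc1cc(F)cc([CH2:6][OH:5])c1.C/[CH:2]=[N:4]/C>>Fc1cc(F)cc([CH:6]=[O:5])c1.C[CH2:2][NH:4]C`. The step drawn here, read from left to right, is an uncatalysed transfer of two hydrogens from an alcohol to an imine. Two bonds form, H6-C2 and H5-N4, and two break, H6-C6 and O5-H5. C6-O5 rises to a double bond and C2-N4 drops to a single bond. By bond order is meant the Wiberg bond order in the IAO basis, by charge the IAO charge.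

From the structures one would expect a hard step. The forecaster reasoned that H6 would have to leave a carbon that was not strongly activated. It reasoned that the two fluorine atoms would slightly disfavour that departure. The forecaster argued that C2 would be only weakly electrophilic with no Lewis acid at N4. The forecaster reasoned that the nitrogen lone pair was the strongest base present. It expected H5 to reach N4 ahead of H6 reaching C2, since partial protonation should make C2 a better hydride acceptor. The forecaster pictured a single saddle with no intermediate, so the path should run in one stage. The forecaster judged the overall change to be near thermoneutral, so the transition state should be central.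

For the energies that now enter, unless something else is named, an energy here is an electronic energy at B3LYP-D3(BJ)/def2-SVP in the gas phase, and a barrier is counted from the complex of the two partners. The atoms to watch along the path are H6 and H5. In the calculation, 7% into the stretch of the path in which the bonds change, the electronic energy at B3LYP-D3(BJ)/def2-SVP in the gas phase stands at 17.5 kcal/mol above the complex of the two partners; H6-C2 is 1.87 Å long (bond order 0.05), H5-N4 is 1.57 Å long (0.18), H6-C6 is 1.11 Å long (0.87), O5-H5 is 1.00 Å long (0.70).

Where does the transition state lie? The transition state comes at 45% of the stretch of the path in which the bonds change. The blind forecast that the transition state would be central holds: judged by how far the bond changes have come, the transition state is central. The calculation gives a barrier of 31.9 kcal/mol in electronic energy above the complex of the two partners at B3LYP-D3(BJ)/def2-SVP in the gas phase. Beside it stands a barrier of 37.6 kcal/mol in electronic energy above the complex of the two partners at ωB97M-V/def2-TZVP//B3LYP-D3(BJ)/def2-SVP in the gas phase. On the height of the saddle point, the blind forecast of 36.0 kcal/mol for the barrier in electronic energy above the complex of the two partners at B3LYP-D3(BJ)/def2-SVP in the gas phase was 4.1 kcal/mol too high.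

Do the bonds change together or one after the other? Along the path H5-N4 changes before H6-C6, and along the path H6-C6 lags behind O5-H5. For the two forming bonds, H5-N4 is half changed at 37% of the stretch of the path in which the bonds change, and H6-C2 is half changed at 54% of that stretch. For the two breaking bonds, O5-H5 is half changed at 37% of that stretch, and H6-C6 is half changed at 53% of that stretch. The blind forecast that H5-N4 would change before H6-C2 along the path holds: along the path H6-C2 lags behind H5-N4. Regarding the shape of the path, the forecast that the path would run in one stage holds: along the path the bonds change in one stage.

Return then to H6 and H5, now beside C2 and N4: 99% into the stretch of the path in which the bonds change, the electronic energy at B3LYP-D3(BJ)/def2-SVP in the gas phase stands at 9.5 kcal/mol above the complex of the two partners; H6-C2 is 1.12 Å long (bond order 0.87), H5-N4 is 1.02 Å long (0.86), H6-C6 is 1.95 Å long (0.06), O5-H5 is 1.82 Å long (0.05). The point at 99% of that stretch is not the path's end: its energy stands 7.3 kcal/mol above the minimum at the product end of the path. The computed step carries a 2.2 kcal/mol reaction energy in electronic energy between the minima at the two ends of the path at B3LYP-D3(BJ)/def2-SVP in the gas phase.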